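What can be read off the drawn structures before any number is known? In `C#CC[CH2:7][NH:5][CH:3]=[O:8]>>[H]/[N:5]=[CH:3]/[O:8][CH2:7]CC#C` the methylene carbon C7 sits on the nitrogen N5 of a formamide and ends on the oxygen O8. N5-C7 breaks and O8-C7 forms, and the reacting atoms C7, N5, C3 and O8 close a ring of four atoms at the transition state. The second reaction, `OC[CH2:7][NH:5][CH:3]=[O:8]>>[H]/[N:5]=[CH:3]/[O:8][CH2:7]CO`, does the same thing. What varies is the group on C7: a propargyl group in one member, a hydroxymethyl group in the other. The alkyne and the hydroxyl group stand one carbon away from C7, on no atom that takes part.

What would one expect from that alone? The forecaster pictured C7 as carrying positive character at the transition state. It reasoned that the hydroxyl oxygen would pull electrons from C7 and should disfavour that charge. The forecaster thought that a contact between the hydroxyl hydrogen and O8 would stabilise the reactant, and that this help would be partly given up on the way to the top. The alkyne was expected to pull electrons more weakly and to have no such contact to give up. The forecaster expected the propargyl member to have the lower barrier, and it reasoned that the gap would stay slight since the varied group is remote.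

An energy needs its convention: barriers are counted from the minimum at the reactant end of the path; unless something else is named they are given in electronic energy, in the gas phase, at ωB97M-V/def2-TZVP//B3LYP-D3(BJ)/def2-SVP. On the order of the two members, the blind forecast that the propargyl member would have the lower barrier does not hold: the barrier in electronic energy above the minimum at the reactant end of the path at ωB97M-V/def2-TZVP//B3LYP-D3(BJ)/def2-SVP in the gas phase for the hydroxymethyl member, 70.4 kcal/mol, is lower than that for the propargyl member, 74.9 kcal/mol. How far apart are they? The calculation finds that the barrier in electronic energy above the minimum at the reactant end of the path at ωB97M-V/def2-TZVP//B3LYP-D3(BJ)/def2-SVP in the gas phase of the propargyl member lies 4.5 kcal/mol above that of the hydroxymethyl member. The blind forecast of 1.5 kcal/mol for the gap by which the propargyl member would lie below the other, both barriers taken in electronic energy above the minimum at the reactant end of the path at ωB97M-V/def2-TZVP//B3LYP-D3(BJ)/def2-SVP in the gas phase, came out 6.0 kcal/mol too large.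

What has to be known next is the state of each bond at the top. A definition comes with it: by bond order is meant the Wiberg bond order in the IAO basis, at B3LYP-D3(BJ)/def2-SVP. The bond that C7 gives up is the one to ask about: the share of its change in bond order that C7-N5 has made at the transition state of the hydroxymethyl member, 66%, and the share of its change in bond order that N5-C7 has made at the transition state of the propargyl member, 61%, are about the same. Its length is a separate matter, and N5-C7 at the transition state of the propargyl member, 2.19 Å, is shorter than C7-N5 at the transition state of the hydroxymethyl member, 2.30 Å. For the new bond to oxygen, the share of its change in bond order that C7-O8 has made at the transition state of the hydroxymethyl member, 39%, and the share of its change in bond order that O8-C7 has made at the transition state of the propargyl member, 40%, are about the same, and C7-O8 at the transition state of the hydroxymethyl member, 2.16 Å, and O8-C7 at the transition state of the propargyl member, 2.14 Å, are about the same. Which bond is further along within each member? At the transition state of the propargyl member, O8-C7 is less advanced than N5-C7, and at the transition state of the hydroxymethyl member, C7-O8 is less advanced than C7-N5. On the path as a whole, the transition state is central in both members. Where does the step end? In the computed energies the reaction energy in electronic energy between the minima at the two ends of the path at ωB97M-V/def2-TZVP//B3LYP-D3(BJ)/def2-SVP in the gas phase for the hydroxymethyl member, 17.6 kcal/mol, and that for the propargyl member, 17.4 kcal/mol, are about the same.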